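How high is the barrier of this step, and how does that number depend on the level of theory?

Let us start with the structures: `[CH:3]#[N+:7][S-:2].CC/[CH:8]=[CH:6]/C=O>>CC[C@@H:8]1[CH:3]=[N:7][S:2][C@H:6]1C=O`. On the left, C3 carries one hydrogen and is joined by a triple bond to N7, which bears the positive formal charge. S2, bonded to N7, bears the negative one. In the second molecule, the double bond C8-C6 has an ethyl group on C8 and a carbonyl group on C6. On the right, C3-C8 and S2-C6 are new bonds, C8-C6 drops to a single bond, and C3 and N7 are joined by a double bond as drawn. So a five-membered ring closes, made of C3, N7, S2, C6 and C8.

The step drawn here, read from left to right, is a 1,3-dipolar cycloaddition of a nitrile sulfide to an alkene.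

The saddle point and the minima on both sides were optimised at B3LYP-D3(BJ)/def2-SVP, and the transition state has the carbonyl group s-cis to the reacting double bond C8-C6. Every other level here is a single point on those geometries. Which questions are open? How high is the barrier at each level, what is the reaction energy at each, and how far does each barrier lie from the one at the geometry's own level?

One convention for all that comes: unless something else is named, an energy here is an electronic energy at B3LYP-D3(BJ)/def2-SVP in the gas phase, and a barrier is counted from the separated molecules.

The calculation starts from a barrier in electronic energy above the separated molecules at B3LYP-D3(BJ)/def2-SVP in the gas phase that comes to 2.4 kcal/mol. A single point with another basis set yields a barrier in electronic energy above the separated molecules at B3LYP-D3(BJ)/6-31G(d)//B3LYP-D3(BJ)/def2-SVP in the gas phase that comes to 2.4 kcal/mol. A further basis set gives a barrier in electronic energy above the separated molecules at B3LYP-D3(BJ)/def2-TZVP//B3LYP-D3(BJ)/def2-SVP in the gas phase that comes to 4.9 kcal/mol. Another functional on that basis set gives a barrier in electronic energy above the separated molecules at PBE0-D3(BJ)/def2-TZVP//B3LYP-D3(BJ)/def2-SVP in the gas phase that comes to 4.1 kcal/mol. The closing pair of single points shares one functional: the first has a barrier in electronic energy above the separated molecules at ωB97X-D/6-311+G(d,p)//B3LYP-D3(BJ)/def2-SVP in the gas phase that comes to 8.4 kcal/mol, and the second has a barrier in electronic energy above the separated molecules at ωB97X-D/def2-TZVP//B3LYP-D3(BJ)/def2-SVP in the gas phase that comes to 9.3 kcal/mol.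

Now the reaction energies, in the same order of levels. The step as drawn comes out with a reaction energy of -42.5 kcal/mol in electronic energy between the separate, relaxed molecules of the two sides at B3LYP-D3(BJ)/def2-SVP in the gas phase. The two single points with other basis sets give a reaction energy of -43.9 kcal/mol in electronic energy between the separate, relaxed molecules of the two sides at B3LYP-D3(BJ)/6-31G(d)//B3LYP-D3(BJ)/def2-SVP in the gas phase and a reaction energy of -39.2 kcal/mol in electronic energy between the separate, relaxed molecules of the two sides at B3LYP-D3(BJ)/def2-TZVP//B3LYP-D3(BJ)/def2-SVP in the gas phase. The next level has a reaction energy of -49.8 kcal/mol in electronic energy between the separate, relaxed molecules of the two sides at PBE0-D3(BJ)/def2-TZVP//B3LYP-D3(BJ)/def2-SVP in the gas phase. The closing pair has a reaction energy of -46.4 kcal/mol in electronic energy between the separate, relaxed molecules of the two sides at ωB97X-D/6-311+G(d,p)//B3LYP-D3(BJ)/def2-SVP in the gas phase and a reaction energy of -46.2 kcal/mol in electronic energy between the separate, relaxed molecules of the two sides at ωB97X-D/def2-TZVP//B3LYP-D3(BJ)/def2-SVP in the gas phase.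

Back to the barrier, with each level set beside the geometry's own. Take the basis sets in turn. Set against B3LYP-D3(BJ)/def2-SVP, B3LYP-D3(BJ)/6-31G(d)//B3LYP-D3(BJ)/def2-SVP moves the barrier, counted from the separated molecules, by 0.1 kcal/mol, which counts as about the same, both in electronic energy in the gas phase. Next, set against B3LYP-D3(BJ)/def2-SVP, B3LYP-D3(BJ)/def2-TZVP//B3LYP-D3(BJ)/def2-SVP raises the barrier, counted from the separated molecules, by 2.6 kcal/mol, both in electronic energy in the gas phase. For the second functional in the series, set against B3LYP-D3(BJ)/def2-SVP, PBE0-D3(BJ)/def2-TZVP//B3LYP-D3(BJ)/def2-SVP raises the barrier, counted from the separated molecules, by 1.8 kcal/mol, both in electronic energy in the gas phase. The closing pair remains. Set against B3LYP-D3(BJ)/def2-SVP, ωB97X-D/6-311+G(d,p)//B3LYP-D3(BJ)/def2-SVP raises the barrier, counted from the separated molecules, by 6.0 kcal/mol, both in electronic energy in the gas phase. And for the final single point, set against B3LYP-D3(BJ)/def2-SVP, ωB97X-D/def2-TZVP//B3LYP-D3(BJ)/def2-SVP raises the barrier, counted from the separated molecules, by 6.9 kcal/mol, both in electronic energy in the gas phase.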